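You have two bonds to make in `[CH:4]#[N+:8][CH2-:7].COC(=O)O[CH:5]=[CH2:9]>>COC(=O)O[C@@H:5]1[CH:4]=[N:8][CH2:7][CH2:9]1`: C4-C5 and C7-C9. C5-C9 drops to a single bond, and C4-N8 drops from a triple to a double bond. Now read the two partners, one at a time. In `[CH:4]#[N+:8][CH2-:7]` you find three heavy atoms in a row: C4 carries one hydrogen and a triple bond to N8, N8 bears the formal positive charge, and C7 is a methylene end with the formal negative charge. In `COC(=O)O[CH:5]=[CH2:9]` the double bond runs from C5 to C9; C5 holds the oxygen of the methyl carbonate group, and C9 is the bare methylene end. Which atom meets which? Draw it for yourself: C4 goes onto C5, and C7 goes onto C9. Now count round the new ring in `COC(=O)O[C@@H:5]1[CH:4]=[N:8][CH2:7][CH2:9]1`: you get five members, four carbons and one nitrogen. The methyl carbonate group stays on C5.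

As drawn, from left to right, this step is a 1,3-dipolar cycloaddition of a nitrile ylide to an alkene.

That much you can read off the drawing. What the drawing leaves open is the height of the path, the place of its top and the timing of the two new bonds. For all that comes now, the level is B3LYP-D3(BJ)/def2-SVP in the gas phase, the energies are given in electronic energy and a barrier is counted from the complex of the two partners, unless something else is named. Charges are IAO charges and bond orders are Wiberg bond orders in the IAO basis.

Now watch the pair C4 and C5 and the pair C7 and C9: 26% into the stretch of the path in which the bonds change, the electronic energy at B3LYP-D3(BJ)/def2-SVP in the gas phase stands at 10.1 kcal/mol above the complex of the two partners; C4-C5 is 2.51 Å long (bond order 0.15), C7-C9 is 2.57 Å long (0.15). Where does the transition state lie? The transition state is reached at 37% of the stretch of the path in which the bonds change. How far have the bond changes come there? Judged by how far the bond changes have come at the transition state, 26% on average (under 40% early, over 60% late), the transition state is early; the per cent of the stretch says where it lies on the way, which is another measure. And how high is it? The calculation finds a barrier that comes to 11.2 kcal/mol above the complex of the two partners, in electronic energy at B3LYP-D3(BJ)/def2-SVP in the gas phase. Beside it stands a barrier that comes to 11.9 kcal/mol above the complex of the two partners, in electronic energy at ωB97M-V/def2-TZVP//B3LYP-D3(BJ)/def2-SVP in the gas phase.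

Which of the two new bonds has come further at that point? At the transition state, C7-C9 and C4-C5 are about equally far along. And over the stretch as a whole, do C7-C9 and C4-C5 change together, or one after the other? Along the path C7-C9 and C4-C5 change together. The path runs in one stage.

Look at your two pairs again, C4 and C5, C7 and C9: 100% into the stretch of the path in which the bonds change, the electronic energy at B3LYP-D3(BJ)/def2-SVP in the gas phase stands at 51.9 kcal/mol below the complex of the two partners; C4-C5 is 1.67 Å long (bond order 0.92), C7-C9 is 1.70 Å long (0.95). Note that the path goes on beyond the point at 100% of that stretch: the energy there is still 10.9 kcal/mol above the minimum at the product end of the path. The step carries a -62.8 kcal/mol reaction energy between the minima at the two ends of the path, in electronic energy at B3LYP-D3(BJ)/def2-SVP in the gas phase. B3LYP-D3(BJ)/def2-SVP puts this step's reaction energy too high: on the same geometries ωB97M-V/def2-TZVP gives -71.2 kcal/mol.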